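`COCCC[S@@H+:2][SiH2-:4]`

As drawn, the sulfur atom S2 carries three groups: a chain of three methylene units that ends in a methoxy group, the hydrogen H2, and the silicon atom Si4, which bears two hydrogens of its own. Formal charges stand on both heavy atoms at the reacting centre, plus on S2 and minus on Si4. The methoxy oxygen lies three carbons away from sulfur, at the far end of the chain.

The reaction as drawn is `COCCC[S@@H+:2][SiH2-:4]>>COCCC[S:2][SiH3:4]`. The step drawn here, read from left to right, is a shift of a hydrogen from sulfur to silicon in the Lewis adduct of a silylene with a single thiol molecule, the second half of the insertion into the S-H bond, computed in the gas phase.

The drawing demands two changes: Si4-H2 forms and S2-H2 breaks. S2 and Si4 stay joined, and both formal charges are gone in the product. H2 therefore travels between two atoms that are bonded to each other. Three matters are open. How long are the two bonds at the saddle point, and how far has each come? Which way does charge shift among S2, Si4 and H2? How high is the saddle point, and where does the step end?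

The bond that must break starts out with an S2-H2 distance of 1.36 Å at the reactant end of the path. The optimised saddle point shows Si4-H2 at 1.67 Å and S2-H2 at 1.62 Å at the transition state. The new bond ends with an Si4-H2 distance of 1.49 Å at the product end of the path.

For the extent of bonding, charges are IAO charges and bond orders are Wiberg bond orders in the IAO basis, at B3LYP-D3(BJ)/def2-SVP. Si4-H2 has covered 57% of the way to its product bond order at the transition state, and S2-H2 has covered 55% of the way to its product bond order. At the transition state, Si4-H2 and S2-H2 are about equally far along, with a synchronicity of 0.99 at the transition state. Beside the two bonds to H2 stands the link between the heavy atoms, and the saddle point has Si4-S2 with a bond order of 0.79 at the transition state. The saddle point is central, and the path runs in one stage.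

On charge, the path runs from Si4 with a charge of -0.08 e at the reactant end of the path to Si4 with a charge of 0.17 e at the transition state. The same stretch takes the sulfur atom from S2 with a charge of 0.20 e at the reactant end of the path to S2 with a charge of -0.04 e at the transition state. The migrating hydrogen goes from H2 with a charge of 0.12 e at the reactant end of the path to H2 with a charge of 0.07 e at the transition state.

That leaves the energies. Unless the sentence names something else, read every energy as free energy (low modes after Grimme, 1 M) at ωB97M-V/def2-TZVP on geometries from B3LYP-D3(BJ)/def2-SVP in the gas phase and every barrier as measured from the reactant at its lowest located minimum. For the climb to the saddle point, the calculation arrives at a 19.5 kcal/mol barrier in free energy (low modes after Grimme, 1 M) above the reactant at its lowest located minimum at ωB97M-V/def2-TZVP//B3LYP-D3(BJ)/def2-SVP in the gas phase. The step ends with a reaction energy of -40.8 kcal/mol in free energy (low modes after Grimme, 1 M) between the reactant and the product, each at its lowest located minimum at ωB97M-V/def2-TZVP//B3LYP-D3(BJ)/def2-SVP in the gas phase.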